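`COC(=O)[C:7]1=[CH:9][C@H:4]2[C@@H](SC)C[C@@H:8]1[O:3][C:2]2=O`

On the board we look first at the groups around the reacting atoms. C7 carries the methyl ester and stands double-bonded to C9, which is joined to the bridgehead C4. C4 holds the carbonyl carbon C2, and the other bridgehead, C8, is joined to C7 and holds the ring oxygen O3, so a lactone bridge spans the ring between them. The methylthio group sits on the ring carbon next to C4.

Here is the step: `COC(=O)[C:7]1=[CH:9][C@H:4]2[C@@H](SC)C[C@@H:8]1[O:3][C:2]2=O>>COC(=O)[C:7]1=[CH:8]C[C@H](SC)[CH:4]=[CH:9]1.O=[C:2]=[O:3]`. The step drawn here, read from left to right, is a retro-Diels-Alder loss of carbon dioxide from the bicyclic adduct of a 2-pyrone and an alkene. Reading the two sides, we see C4-C2 and C8-O3 break. C4-C9 and C7-C8 each rise to a double bond, C9-C7 drops to a single bond, and O3-C2 rises to a double bond in the carbon dioxide that leaves.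

How high should this climb be, and where should it end? The forecaster reasoned that the leaving carbon dioxide gains a strong carbon-oxygen pi bond. It expected that gain to make this loss easier than a cycloreversion that releases a simple alkene. The forecaster thought that the ester group should lower the energy of the developing diene. It concluded that trading the two breaking sigma bonds for a conjugated diene and carbon dioxide should leave the reaction downhill in electronic energy.

A word on the count: energies are given in electronic energy at ωB97M-V/def2-TZVP//B3LYP-D3(BJ)/def2-SVP in the gas phase, unless something else is named, and a barrier is counted from the reactant at its lowest located minimum. For the saddle point, the calculation gives a barrier in electronic energy above the reactant at its lowest located minimum at ωB97M-V/def2-TZVP//B3LYP-D3(BJ)/def2-SVP in the gas phase that comes to 37.9 kcal/mol. The blind forecast of 31.0 kcal/mol for the barrier in electronic energy above the reactant at its lowest located minimum at ωB97M-V/def2-TZVP//B3LYP-D3(BJ)/def2-SVP in the gas phase lies 6.9 kcal/mol under the calculated value.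

Where does that count start? The path itself begins at a minimum of its own, and from that point we read a barrier in electronic energy above the minimum at the reactant end of the path at ωB97M-V/def2-TZVP//B3LYP-D3(BJ)/def2-SVP in the gas phase that comes to 36.1 kcal/mol.

Now we keep the geometries and change only the level. Keeping the structures of the saddle point and of the minima on both sides as B3LYP-D3(BJ)/def2-SVP gave them, the barrier in electronic energy above the reactant at its lowest located minimum in the gas phase is 30.8 kcal/mol at B3LYP-D3(BJ)/def2-SVP, 28.7 kcal/mol at B3LYP-D3(BJ)/def2-TZVP, 37.3 kcal/mol at M06-2X/6-311+G(d,p), 36.0 kcal/mol at ωB97X-D/def2-TZVP and 37.9 kcal/mol at ωB97M-V/def2-TZVP. We go along the row on the board. First, set against B3LYP-D3(BJ)/def2-SVP, B3LYP-D3(BJ)/def2-TZVP//B3LYP-D3(BJ)/def2-SVP lowers the barrier, counted from the reactant at its lowest located minimum, by 2.1 kcal/mol, both in electronic energy in the gas phase. Next, set against B3LYP-D3(BJ)/def2-SVP, M06-2X/6-311+G(d,p)//B3LYP-D3(BJ)/def2-SVP raises the barrier, counted from the reactant at its lowest located minimum, by 6.5 kcal/mol, both in electronic energy in the gas phase. And for the third entry, set against B3LYP-D3(BJ)/def2-SVP, ωB97X-D/def2-TZVP//B3LYP-D3(BJ)/def2-SVP raises the barrier, counted from the reactant at its lowest located minimum, by 5.2 kcal/mol, both in electronic energy in the gas phase.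

Now the far side of the step. The blind forecast of -12.0 kcal/mol for the reaction energy in electronic energy between the separate, relaxed molecules of the two sides at ωB97M-V/def2-TZVP//B3LYP-D3(BJ)/def2-SVP in the gas phase lies 8.8 kcal/mol under the calculated value. The step has a -3.2 kcal/mol reaction energy in electronic energy between the separate, relaxed molecules of the two sides at ωB97M-V/def2-TZVP//B3LYP-D3(BJ)/def2-SVP in the gas phase. We also write down a -8.1 kcal/mol reaction energy in electronic energy between the minima at the two ends of the path at ωB97M-V/def2-TZVP//B3LYP-D3(BJ)/def2-SVP in the gas phase. We add a -11.4 kcal/mol reaction energy in electronic energy between the minima at the two ends of the path at B3LYP-D3(BJ)/def2-SVP in the gas phase.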